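`CC(=O)c1ccc([N:5]2[CH2:9][CH2:2][C:8]2=O)cc1>>CC(=O)c1ccc([N:5]=[C:8]=O)cc1.[CH2:9]=[CH2:2]`

`COc1ccc([N:5]2[CH2:9][CH2:2][C:8]2=O)cc1>>COc1ccc([N:5]=[C:8]=O)cc1.[CH2:9]=[CH2:2]`

As drawn, from left to right, either reaction is a [2+2] cycloreversion of a beta-lactam to an alkene and an isocyanate.

The single change between the two structures is the group on N5: the 4-acetylphenyl member carries a 4-acetylphenyl group there, the 4-methoxyphenyl member a 4-methoxyphenyl group. Each reactant is a beta-lactam, a four-membered ring of one nitrogen and three carbons, with a carbonyl group on one of the carbons. Going round the ring, N5 is the ring nitrogen, C8 the carbonyl carbon bonded to it, C2 the methylene carbon next to C8, and C9 the methylene carbon that closes the ring back to N5. In both reactions the same two ring bonds break, C2-C8 and C9-N5. No new bond joins atoms that were apart. C2-C9 rises to a double bond. N5-C8 rises to a double bond, and C8 keeps its oxygen. The changed group is bonded directly to N5, an atom that loses a bond. Within that group, the acetyl or the methoxy stands on the phenyl carbon opposite the one bonded to N5, and no bond of the group changes. The products are ethene and an isocyanate: the 4-acetylphenyl member gives the isocyanate with the 4-acetylphenyl group on N5, the 4-methoxyphenyl member the one with the 4-methoxyphenyl group.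

Both members' barriers are counted from the reactant at its lowest located minimum; both media use one set of geometries, optimised in the gas phase; at 1.0 kcal/mol or less a gap counts as too close to call; the barriers are given in electronic energy, all of them at B3LYP-D3(BJ)/def2-SVP.

The barriers in the gas phase are 58.5 kcal/mol for the 4-acetylphenyl member and 56.4 kcal/mol for the 4-methoxyphenyl member; between the two lies a gap of 2.1 kcal/mol, the 4-methoxyphenyl member being the lower.

The 4-acetylphenyl member comes to a barrier of 58.6 kcal/mol in a conductor-like polarizable continuum model of toluene, the 4-methoxyphenyl member to one of 55.8 kcal/mol: the two lie 2.8 kcal/mol apart, and the 4-methoxyphenyl member has the lower barrier.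

Between the gas phase and the conductor-like model of toluene the two barriers move by +0.1 kcal/mol (the 4-acetylphenyl member) and -0.6 kcal/mol (the 4-methoxyphenyl member); with its sign, as the 4-methoxyphenyl member's barrier less the 4-acetylphenyl member's, the gap reads -2.1 kcal/mol and then -2.8 kcal/mol: a move of 0.7 kcal/mol.

Among 41 counted pairs that 32 reactions of the class form, barriers move by 0.4 kcal/mol in the median, gaps by 0.5 kcal/mol, each taken without its sign; in eight of ten pairs the gap moves by 0.7 kcal/mol at most; where the gap is called in the gas phase, in 12 pairs, the order holds in the conductor-like model of toluene in 12, turns in none and is too close to call in none; this pair is one of those counted.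

Should a further pair of this class come up, the estimate of the gap in the conductor-like model of toluene is the gap in the gas phase, to within 0.7 kcal/mol in eight cases of ten; a barrier by itself moves by 0.4 kcal/mol in the median, no further than a gap (0.5 kcal/mol); none of these numbers says how accurate the continuum model is.

Here the gap moves by 0.7 kcal/mol, which is within the allowance of 0.7 kcal/mol; and the order stands: the lower barrier is the 4-methoxyphenyl member's in the gas phase and in the conductor-like model of toluene.

How often such an estimate holds was counted on some computed cases of the class; for further cases it may hold less often.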